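Only the structures are open to view at the start: `C/[C:6](=[CH:8]/[C:5](c1cccnc1)=[O:3])[O:2][SiH3:4]>>C[C:6](/[CH:8]=[C:5](/c1cccnc1)[O:3][SiH3:4])=[O:2]`. The forecaster could also see the bonds that change, the level, the medium and the question asked, and could see no energy, no length and no bond order of the calculation. The step drawn here, read from left to right, is a 1,5-shift of a silyl group between the two oxygens of a silyl enol ether of a 1,3-dicarbonyl compound. The left-hand structure carries the silyl group on O2. O2 sits on C6, which bears the methyl group and is double-bonded to C8. C8 is joined to C5, which bears the pyridine ring and the carbonyl oxygen O3. In the right-hand structure the silyl group sits on O3. O3-Si4 forms and O2-Si4 breaks in the same step. C6-O2 rises to a double bond and C5-C8 gains double-bond character, while O3-C5 and C8-C6 each drop to a single bond.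

The forecaster reasoned that the silicon would expand its coordination and stay bound to both oxygens during the transfer. It thought the conjugated carbon chain would simply redistribute its double bonds from the C6-O2 side to the O3-C5 side. The forecaster judged that a transfer of this kind should cost less than breaking a bond outright, because the silicon would never lose its bonding partners. A low barrier should then result, and the forecaster guessed a value for it in kcal/mol. The forecaster expected a mildly downhill, symmetric-looking migration, and such a migration should have a central transition state. Both silicon-oxygen bonds should be stretched there beyond a normal single bond. The forecaster expected O2-Si4 to be marginally shorter than O3-Si4, and it guessed a definite length for each.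

The geometry of the two ends comes to hand at once. The left-hand structure optimises to a minimum with O2-Si4 at 1.73 Å at the reactant end of the path, and the right-hand structure to one with O3-Si4 at 1.73 Å at the product end of the path. The saddle point joining them has O3-Si4 at 1.90 Å at the transition state. The forecast of 1.98 Å for O3-Si4 was 0.08 Å too long, which counts as a hit. The other silicon-oxygen distance in that structure is O2-Si4 at 1.89 Å. The forecast of 1.92 Å for O2-Si4 was 0.03 Å too long, which counts as a hit. O3-Si4 at the transition state, 1.90 Å, and O2-Si4, 1.89 Å, are about the same.

The bonding at the saddle point is the next question. By bond order is meant the Wiberg bond order in the IAO basis, by charge the IAO charge, at B3LYP-D3(BJ)/def2-SVP. Around the silicon, the structure has O3-Si4 with a bond order of 0.47 at the transition state and O2-Si4 with a bond order of 0.48. Beside them stand C6-O2 with a bond order of 1.39 and O3-C5 with a bond order of 1.37. The carbon chain linking the two oxygens shows C5-C8 with a bond order of 1.34 and C8-C6 with a bond order of 1.36. Measured against the two ends of the path, O3-Si4 stands at 60% of its change in bond order. On the same scale, O2-Si4 stands at 40% of its change in bond order. On average the two forming and breaking bonds stand at 50% of their change in bond order. The blind forecast that the transition state would be central holds: the saddle point is central.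

The charges of the three atoms in the shift come from the same structures. The migrating silicon goes from 0.87 e on Si4 at the reactant end of the path to 0.85 e on Si4 at the transition state. The oxygen that gives up the silyl group goes from -0.52 e on O2 at the reactant end of the path to -0.47 e on O2 at the transition state. The oxygen that receives it goes from -0.46 e on O3 at the reactant end of the path to -0.47 e on O3 at the transition state.

The height of the step remains. Barriers are counted from the minimum at the reactant end of the path; unless something else is named they are given in electronic energy, in the gas phase, at B3LYP-D3(BJ)/def2-TZVP//B3LYP-D3(BJ)/def2-SVP. The surrounding medium comes in as a first matter. For acetonitrile, going from the gas phase to the SMD (solvation model based on density) continuum model of acetonitrile at B3LYP-D3(BJ)/def2-SVP, in electronic energy, lowers the barrier, counted from the reactant at its lowest located minimum, by 1.5 kcal/mol. For toluene, going from the gas phase to the SMD (solvation model based on density) continuum model of toluene at B3LYP-D3(BJ)/def2-SVP, in electronic energy, moves the barrier, counted from the reactant at its lowest located minimum, by 0.7 kcal/mol, which counts as about the same. The gas-phase height itself can then be read across several functionals and two basis sets. Keeping the structures of the saddle point and of the minima on both sides as B3LYP-D3(BJ)/def2-SVP gave them, the barrier in electronic energy above the minimum at the reactant end of the path in the gas phase is 4.6 kcal/mol at B3LYP-D3(BJ)/def2-SVP, 4.7 kcal/mol at ωB97M-V/def2-TZVP, 5.0 kcal/mol at ωB97X-D/def2-SVP, 5.1 kcal/mol at ωB97X-D/def2-TZVP and 4.8 kcal/mol at B3LYP-D3(BJ)/def2-TZVP. The blind forecast of 13.0 kcal/mol for the barrier in electronic energy above the minimum at the reactant end of the path at B3LYP-D3(BJ)/def2-TZVP//B3LYP-D3(BJ)/def2-SVP in the gas phase was 8.2 kcal/mol too high.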